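Which bonds change in the step `Brc1ccc([C:6]#[N+:1][CH-:5]/[CH:8]=[CH:3]\[CH3:9])cc1>>Brc1ccc(/[CH:6]=[N:1]/[CH:5]=[CH:8]\[CH:3]=[CH2:9])cc1`, and how high is its barrier? The nitrile carbon C6 carries a para-bromophenyl ring and is triply bonded to N1, which has the formal positive charge. N1 is joined to C5, a carbon with one hydrogen and the formal negative charge. C5 stands next to C8, and C8 is double-bonded to C3, which carries the methyl carbon C9 with H9 among its three hydrogens. The step drawn here, read from left to right, is a [1,6] shift of hydrogen from a methyl group, cis to the dipole on the far carbon of the vinyl group, to the nitrile carbon of a C-vinyl nitrile ylide, giving a 2-azatriene. H9-C9 breaks and H9-C6 forms, so H9 passes from one end of the chain to the other. Along the carbon chain, C9-C3 rises to a double bond, C3-C8 drops to a single bond and C8-C5 rises to a double bond. In the product `[CH2:9]=[CH:3]/[CH:8]=[CH:5]\[N:1]=[CH:6]\c1ccc(Br)cc1` neither N1 nor C5 bears a formal charge, C6 bears the former H9 beside the ring and a double bond to N1, and C9 is a methylene end. Both barriers are electronic energies in the gas phase, counted from the reactant at its lowest located minimum, on geometries from B3LYP-D3(BJ)/def2-SVP. This step's barrier is 15.4 kcal/mol at M06-2X/def2-TZVP and 14.5 kcal/mol at ωB97M-V/def2-TZVP: it moves by -0.9 kcal/mol. The moves of 166 steps computed alike in its class have the median -1.0 kcal/mol; between -1.5 kcal/mol and -0.7 kcal/mol fall eight of ten moves: this step lies inside that span. For a next step computed alike, put the ωB97M-V/def2-TZVP barrier at the M06-2X/def2-TZVP barrier plus the class's median, allowance 0.5 kcal/mol: in eight of ten cases or more a counted step stayed within the allowance. This step's own barriers, 15.4 kcal/mol at M06-2X/def2-TZVP and 14.5 kcal/mol at ωB97M-V/def2-TZVP, differ by 0.9 kcal/mol; the class's median added gives a sum of 14.4 kcal/mol, 0.1 kcal/mol away: within the allowance. None of the 166 steps counted is this step.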